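In the diene `C/[CH:4]=[CH:5]/[CH:2]=[CH2:3]` a methyl group sits on C4, while the other terminus, C3, is an unsubstituted methylene end. In the alkene `O=[N+]([O-])[CH:7]=[CH2:1]` the nitro group sits on C7, and C1 is again a methylene end. The product `C[C@@H:4]1[CH:5]=[CH:2][CH2:3][CH2:1][C@H:7]1[N+](=O)[O-]` shows how the two are joined. C3-C1 forms between the two methylene ends, and C4-C7 forms between the two substituted carbons, so the methyl-bearing and the nitro-bearing carbon become neighbours in a six-membered carbocycle. Of the diene's double bonds, C3-C2 drops to a single bond and C5-C4 drops to a single bond, while C2-C5 rises to a double bond. C1-C7 drops to a single bond. At the saddle point the reacting atoms form a ring of six atoms, and the approach is exo.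

The saddle point and the minima on both sides were optimised at B3LYP-D3(BJ)/def2-SVP; every other level is a single point on those structures. How does the barrier of this one step differ from level to level, and what is the share of the dispersion term? The convention comes before any number: unless something else is named, an energy here is an electronic energy at B3LYP-D3(BJ)/def2-SVP in the gas phase, and a barrier is counted from the separated molecules.

The dispersion term is taken by itself: at B3LYP-D3(BJ)/def2-SVP, in electronic energy, the D3(BJ) dispersion term lowers the barrier, counted from the separated molecules, by 9.2 kcal/mol. Then the other levels are taken by name, one after another. To begin the series, set against B3LYP-D3(BJ)/def2-SVP, PBE0-D3(BJ)/def2-SVP//B3LYP-D3(BJ)/def2-SVP lowers the barrier, counted from the separated molecules, by 1.6 kcal/mol, both in electronic energy in the gas phase. For the next level, set against B3LYP-D3(BJ)/def2-SVP, PBE0-D3(BJ)/def2-TZVP//B3LYP-D3(BJ)/def2-SVP raises the barrier, counted from the separated molecules, by 1.7 kcal/mol, both in electronic energy in the gas phase. For the level after that, set against B3LYP-D3(BJ)/def2-SVP, ωB97X-D/def2-SVP//B3LYP-D3(BJ)/def2-SVP raises the barrier, counted from the separated molecules, by 4.4 kcal/mol, both in electronic energy in the gas phase. For the last level of the series, set against B3LYP-D3(BJ)/def2-SVP, M06-2X/def2-TZVP//B3LYP-D3(BJ)/def2-SVP raises the barrier, counted from the separated molecules, by 6.6 kcal/mol, both in electronic energy in the gas phase.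

What are the barriers themselves? The geometry's own level yields a 5.3 kcal/mol barrier in electronic energy above the separated molecules at B3LYP-D3(BJ)/def2-SVP in the gas phase. With the dispersion term left out, the computed value is a 14.5 kcal/mol barrier in electronic energy above the separated molecules at B3LYP/def2-SVP//B3LYP-D3(BJ)/def2-SVP in the gas phase. The single points begin with a 3.7 kcal/mol barrier in electronic energy above the separated molecules at PBE0-D3(BJ)/def2-SVP//B3LYP-D3(BJ)/def2-SVP in the gas phase. The series goes on with a 7.0 kcal/mol barrier in electronic energy above the separated molecules at PBE0-D3(BJ)/def2-TZVP//B3LYP-D3(BJ)/def2-SVP in the gas phase. Next stands a 9.7 kcal/mol barrier in electronic energy above the separated molecules at ωB97X-D/def2-SVP//B3LYP-D3(BJ)/def2-SVP in the gas phase. The series closes with an 11.9 kcal/mol barrier in electronic energy above the separated molecules at M06-2X/def2-TZVP//B3LYP-D3(BJ)/def2-SVP in the gas phase.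

What does ring closure release at each of these levels? At the geometry's own level the calculation finds a reaction energy of -49.0 kcal/mol in electronic energy between the separate, relaxed molecules of the two sides at B3LYP-D3(BJ)/def2-SVP in the gas phase. Stripped of the dispersion term, the same structures show a reaction energy of -40.8 kcal/mol in electronic energy between the separate, relaxed molecules of the two sides at B3LYP/def2-SVP//B3LYP-D3(BJ)/def2-SVP in the gas phase. The single points open with a reaction energy of -58.9 kcal/mol in electronic energy between the separate, relaxed molecules of the two sides at PBE0-D3(BJ)/def2-SVP//B3LYP-D3(BJ)/def2-SVP in the gas phase. They continue with a reaction energy of -52.6 kcal/mol in electronic energy between the separate, relaxed molecules of the two sides at PBE0-D3(BJ)/def2-TZVP//B3LYP-D3(BJ)/def2-SVP in the gas phase. Then comes a reaction energy of -56.7 kcal/mol in electronic energy between the separate, relaxed molecules of the two sides at ωB97X-D/def2-SVP//B3LYP-D3(BJ)/def2-SVP in the gas phase. The final entry is a reaction energy of -48.5 kcal/mol in electronic energy between the separate, relaxed molecules of the two sides at M06-2X/def2-TZVP//B3LYP-D3(BJ)/def2-SVP in the gas phase.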